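The bonds to be made and broken are read from the reaction `Fc1ccc([C:2]#[N+:3][O-:8])cc1.C/[CH:7]=[CH:5]/Br>>C[C@@H:7]1[O:8][N:3]=[C:2](c2ccc(F)cc2)[C@H:5]1Br`. The step drawn here, read from left to right, is a 1,3-dipolar cycloaddition of a nitrile oxide to an alkene. Two bonds form, C2-C5 and O8-C7. Every atom of the two reactants stands in the product, and no bond breaks. The nitrile oxide `[O-:8][N+:3]#[C:2]c1ccc(F)cc1` contributes the chain of C2, N3 and O8. C2 is triple-bonded to N3 and carries a benzene ring with a fluorine at the para position; C2 bears no hydrogen. N3 bears the formal positive charge, and O8, singly bonded to N3, bears the formal negative charge. The alkene `C/[CH:7]=[CH:5]/Br` contributes the double bond C5-C7. C5 bears bromine and one hydrogen, C7 bears a methyl group and one hydrogen, and the bromine and the methyl group stand trans across the double bond as drawn. The new bonds join the ends of the chain to the ends of the double bond: C2 to the bromine-bearing C5, and O8 to the methyl-bearing C7. The C2-N3 bond drops to a double bond, and the C5-C7 bond drops to a single bond. O8-N3 is drawn as a single bond on both sides, and the formal charges on N3 and O8 are absent from the drawn product. The product `C[C@@H:7]1[O:8][N:3]=[C:2](c2ccc(F)cc2)[C@H:5]1Br` contains a new five-membered ring of C2, C5, C7, O8 and N3. In that ring C5 bears bromine and hydrogen, C7 bears methyl, hydrogen and O8, and both are stereocentres with their configurations drawn. The geometries come from B3LYP-D3(BJ)/def2-SVP; the barriers, electronic energies in the gas phase, count from the separated molecules. This step's barrier reads 18.1 kcal/mol at B3LYP/def2-SVP and 9.4 kcal/mol at B3LYP-D3(BJ)/def2-SVP, a move by -8.7 kcal/mol. Among the 1,455 steps of its class computed alike the median move is -7.7 kcal/mol; between -9.1 kcal/mol and -6.3 kcal/mol lie eight of ten: this step lies inside that span. The barrier at B3LYP/def2-SVP with the class's median added came within 1.4 kcal/mol of the barrier at B3LYP-D3(BJ)/def2-SVP in eight of ten or more of these steps: allow for as much on a next step of the class. On this step itself 18.1 kcal/mol with the median added gives 10.4 kcal/mol, 1.0 kcal/mol from the 9.4 kcal/mol at B3LYP-D3(BJ)/def2-SVP: within that allowance; with nothing added the two barriers lie 8.7 kcal/mol apart; this step is one of the 1,455 steps counted.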